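`C[Si](C)(C)CN=[C:6]=[N:7]C.[O:3]=[CH:9][OH:1]`

N7-H1 and C6-O3 have to be made and O1-H1 has to be broken in `C[Si](C)(C)CN=[C:6]=[N:7]C.[O:3]=[CH:9][OH:1]>>C[Si](C)(C)C/N=[C:6](/[NH:7]C)[O:3][CH:9]=[O:1]`. The two partners are `C[N:7]=[C:6]=NC[Si](C)(C)C` and `[O:3]=[CH:9][OH:1]`. In the carbodiimide, C6 is the central carbon of a chain of three atoms, joined by a double bond to N7 and by a double bond to the other nitrogen. N7 carries a methyl group, and the other nitrogen carries a methylene group with a trimethylsilyl group on it. In the acid, C9 bears one hydrogen, a double bond to O3 and a single bond to O1, and H1 is bonded to O1. As drawn, from left to right, this step is an addition of a carboxylic acid to a carbodiimide over a ring of six, giving the O-acylisourea.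

The drawn product shows what else changes. There, O3 is bonded to C6 and joined to C9 by a single bond, and O1 carries no hydrogen and is double-bonded to C9. So O3-C9 drops to a single bond and C9-O1 rises to a double bond. N7-C6 drops to a single bond, with N7 now bearing the former H1. The other nitrogen keeps its double bond to C6.

Now for the terms of the account. What follows is electronic energy at B3LYP-D3(BJ)/def2-SVP in the gas phase, with each barrier counted from the complex of the two partners, wherever nothing else is named. By bond order is meant the Wiberg bond order in the IAO basis, by charge the IAO charge.

Where does the transition state lie? The transition state comes at 40% of the stretch of the path in which the bonds change.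

How high is it? The calculation gives a barrier of 14.8 kcal/mol at B3LYP-D3(BJ)/def2-SVP in the gas phase, in electronic energy, above the complex of the two partners. Beside it stands a barrier of 16.1 kcal/mol at ωB97M-V/def2-TZVP//B3LYP-D3(BJ)/def2-SVP in the gas phase, in electronic energy, above the complex of the two partners.

How far have the bond changes come at that point? Judged by how far the bond changes have come at the transition state, 52% on average (under 40% early, over 60% late), the transition state is central; the per cent of the stretch says where it lies on the way, which is another measure.

The path has a single stage. Do the bonds change together or one after the other? Along the path O1-H1 and N7-H1 change together, and along the path N7-H1 changes before C6-O3.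

Which of the two new bonds stands further along at the transition state? At the transition state, C6-O3 is less advanced than N7-H1.

Look now at H1 with its two neighbours O1 and N7, and at O3 with C6. At 50% of the stretch of the path in which the bonds change, the electronic energy at B3LYP-D3(BJ)/def2-SVP in the gas phase is 14.2 kcal/mol above the complex of the two partners, with N7-H1 at 1.07 Å (bond order 0.68), C6-O3 at 2.02 Å (0.31), O1-H1 at 1.54 Å (0.19).

The next place to look is C6-O3, the new bond that links the two partners. At 99% of that stretch the energy is 0.8 kcal/mol, with N7-H1 at 1.02 Å (bond order 0.82), C6-O3 at 1.47 Å (0.83), O1-H1 at 1.78 Å (0.07). The path goes on beyond the point at 99% of that stretch: the energy there is still 6.1 kcal/mol above the minimum at the product end of the path. The calculation gives a reaction energy of -5.3 kcal/mol at B3LYP-D3(BJ)/def2-SVP in the gas phase, in electronic energy, between the minima at the two ends of the path.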